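How close can someone come to this step's barrier and transition state with nothing but the drawn structures?

The forecaster could see the two structures, the bonds that change, the level, the medium and what was being asked, and it could see no number of the calculation. The step as drawn is `CO[C:1](C)=[C:6]=O.Fc1ccc([CH:2]=[O:8])cc1>>CO[C@:1]1(C)[C:6](=O)[O:8][C@H:2]1c1ccc(F)cc1`. As drawn, from left to right, this step is a [2+2] cycloaddition of a ketene with a carbonyl compound to a beta-lactone. Partner A is `CO[C:1](C)=[C:6]=O`, which bears C1 and C6, and partner B is `[O:8]=[CH:2]c1ccc(F)cc1`, which bears C2 and O8.

Read the drawing with me. C1 carries a methoxy group and a methyl group and is double-bonded to C6, the central carbon of the ketene. C2 is the aldehyde carbon, double-bonded to O8, and it carries the fluorinated aryl ring. Two bonds form, C1-C2 and C6-O8. In the product C1-C6 and C2-O8 are drawn as single bonds. The drawn product holds a four-membered ring.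

From that drawing the forecaster reasoned toward a picture of the transition state. It reasoned, mistakenly, that the methoxy group on C1 would concentrate nucleophilic character at C1; that character comes from the ketene oxygen, not from the methoxy group. It thought the fluorine on the ring would make C2 more electrophilic. The forecaster concluded that the attack of C1 on C2 should be the dominant interaction, and that C1-C2 should be the more advanced bond at the transition state. C6-O8 was expected to trail well behind it and stay the longer of the two.

The forecaster reasoned that the barrier should be raised by closing a four-membered ring and by two molecules giving up freedom of motion. It expected the methoxy group and the fluorinated aldehyde to lower the electronic part somewhat. It expected the methyl and methoxy groups on C1 to push back against the aryl group on C2. It guessed a firm figure for the free-energy barrier above the complex from these considerations. The forecaster concluded that the transition state should sit roughly midway between reactant and product, with one bond fairly developed and the other only beginning.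

Now to the calculation. The level is ωB97M-V/def2-TZVP//B3LYP-D3(BJ)/def2-SVP in the gas phase and the energies are given in free energy (harmonic, 1 M), unless something else is named; a barrier is counted from the complex of the two partners. The climb from the complex comes out as a 23.1 kcal/mol barrier in free energy (harmonic, 1 M) above the complex of the two partners at ωB97M-V/def2-TZVP//B3LYP-D3(BJ)/def2-SVP in the gas phase. The blind forecast of 28.0 kcal/mol for the barrier in free energy (harmonic, 1 M) above the complex of the two partners at ωB97M-V/def2-TZVP//B3LYP-D3(BJ)/def2-SVP in the gas phase lies 4.9 kcal/mol over the calculated value. The step as a whole carries a -28.6 kcal/mol reaction energy in free energy (harmonic, 1 M) between the minima at the two ends of the path at ωB97M-V/def2-TZVP//B3LYP-D3(BJ)/def2-SVP in the gas phase.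

With the height settled, look at the two forming bonds. The optimised transition state has C1-C2 measuring 2.67 Å at the transition state. The forecast of 2.02 Å for C1-C2 is 0.65 Å shorter than the calculated value. The same structure also has C6-O8 measuring 1.83 Å. The forecast of 2.35 Å for C6-O8 is 0.52 Å longer than the calculated value. For comparison, the closed ring has C1-C2 measuring 1.58 Å at the product end of the path and C6-O8 measuring 1.37 Å.

Lengths are one measure, and the electrons give another. For these, by bond order is meant the Wiberg bond order in the IAO basis, by charge the IAO charge, at B3LYP-D3(BJ)/def2-SVP. Start with the frontier orbitals of the two partners. The gap from the HOMO of partner B to the LUMO of partner A at B3LYP-D3(BJ)/def2-SVP, 5.8 eV, is larger than the gap from the HOMO of partner A to the LUMO of partner B at B3LYP-D3(BJ)/def2-SVP, 3.5 eV. As for charge between the partners, partner A has taken up 0.03 e of charge at the transition state and partner B has given up 0.03 e of charge at the transition state.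

Then comes the motion over the barrier: the transition state has a single imaginary frequency of 356i cm-1. In that mode, C6-O8 makes up 90% of the stretching of the two forming bonds in the imaginary mode, and C1-C2 makes up 10% of the stretching of the two forming bonds in the imaginary mode. Along the path the bonds change in one stage, and along the path C6-O8 changes before C1-C2.

How far have the bonds come by the transition state? The forming bonds carry a bond order of 0.14 for C1-C2 at the transition state and a bond order of 0.39 for C6-O8. The bonds drawn double in the partners carry a bond order of 1.40 for C1-C6 and a bond order of 1.47 for C2-O8. In terms of progress, C1-C2 has made 14% of its change in bond order, and C6-O8 has made 37% of its change in bond order. The blind forecast that C1-C2 would be the more advanced bond does not hold: C6-O8 is ahead. The two forming bonds have made 26% of their change in bond order on average. The calculation adds a synchronicity of 0.54 at the transition state. On the place of the transition state along the path, the blind forecast that the transition state would be central does not hold: the transition state is early.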